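Student: When this ylide gives ethene and a sulfide, which bonds change, and how does the energy run along the way?

Tutor: Let us begin at the reactant end of the path, where every bond stands as drawn on the left of this scheme: `CC[S+:3]([CH2:8][CH3:2])[CH-:7]c1cccc([N+](=O)[O-])c1>>[CH2:2]=[CH2:8].CC[S:3][CH2:7]c1cccc([N+](=O)[O-])c1`. Read the left side atom by atom. S3 carries a positive formal charge and three carbon neighbours: an ethyl group that is the same on both sides of the drawing, C8 of a second ethyl group, and C7. C7 carries a negative formal charge, one hydrogen and a benzene ring, and that ring holds a nitro group in the meta position. C8 is bonded to C2, and C2 is the methyl carbon that holds H2 among its three hydrogens.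

The step drawn here, read from left to right, is an alpha',beta elimination of a free sulfonium ylide over five centres, the ylide carbon taking the beta hydrogen, giving an alkene and a sulfide.

Now compare the two sides of the drawing. H2-C7 forms. H2-C2 breaks. C8-S3 breaks. C2-C8 rises to a double bond, which gives ethene on the right. S3 stays bonded to the ethyl group and to C7, and C7 now holds two hydrogens and the ring, one of these hydrogens being the former H2. The formal charges on S3 and C7 are gone on the right. H2, C2, C8, S3 and C7 are the five centres.

Two conventions come in now, ahead of any number. What follows is electronic energy at B3LYP-D3(BJ)/def2-SVP in the gas phase, with each barrier counted from the minimum at the reactant end of the path, wherever nothing else is named. The bond orders are of Wiberg's kind, in the IAO basis and the charges are IAO charges.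

We walk the path with H2-C7, H2-C2 and C8-S3 in view. The point at 25% of the stretch of the path in which the bonds change has an electronic energy at B3LYP-D3(BJ)/def2-SVP in the gas phase of 6.6 kcal/mol above the minimum at the reactant end of the path, with 2.17 Å for H2-C7 (bond order 0.05), 1.11 Å for H2-C2 (0.90), 2.09 Å for C8-S3 (0.65).

Where does the transition state lie? The transition state comes at 57% of the stretch of the path in which the bonds change.

How high is it? The calculation finds a barrier that comes to 14.0 kcal/mol above the minimum at the reactant end of the path, in electronic energy at B3LYP-D3(BJ)/def2-SVP in the gas phase. Beside it stands a barrier that comes to 23.3 kcal/mol above the minimum at the reactant end of the path, in electronic energy at ωB97M-V/def2-TZVP//B3LYP-D3(BJ)/def2-SVP in the gas phase.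

Is the transition state early or late? Early or late is judged here by the bond orders: on average the three forming and breaking bonds have come 41% of their way at the transition state (early under 40%, late over 60%), which makes it central; the place on the way, in per cent of the stretch, is a second measure. The path runs in one stage.

Do the two bonds to H2 change together or one after the other? Along the path H2-C2 and H2-C7 change together. H2-C7 reaches half of its change at 61% of the stretch of the path in which the bonds change, and H2-C2 reaches half of its change at 61% of that stretch.

Where does C8-S3 stand at the transition state? C8-S3 is further along than H2-C7 at the transition state, and C8-S3 is further along than H2-C2 at the transition state. C8-S3 reaches half of its change at 52% of the stretch of the path in which the bonds change.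

Now look at H2-C2 and C8-S3 once more. The point at 99% of the stretch of the path in which the bonds change has an electronic energy at B3LYP-D3(BJ)/def2-SVP in the gas phase of 13.1 kcal/mol below the minimum at the reactant end of the path, with 1.11 Å for H2-C7 (bond order 0.89), 2.12 Å for H2-C2 (0.04), 2.83 Å for C8-S3 (0.06). The path goes on beyond the point at 99% of that stretch: the energy there is still 8.0 kcal/mol above the minimum at the product end of the path. The calculation gives a reaction energy of -21.1 kcal/mol between the minima at the two ends of the path, in electronic energy at B3LYP-D3(BJ)/def2-SVP in the gas phase.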